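`[H]/N=[C:7](/C)[N:2](C)C.[H]/N=[CH:9]/N`

Let us mark the bonds on the board. C7-H9 forms and N2-C9 forms; C9-H9 breaks and N2-C7 breaks. The whole step reads `[H]/N=[C:7](/C)[N:2](C)C.[H]/N=[CH:9]/N>>[H]/N=[C:9](/N)[N:2](C)C.[H]/N=[CH:7]/C`. So two molecules swap substituents: the dimethylamino group goes to one imine carbon and a hydrogen goes to the other.

What sits on the reacting atoms? In `[H]/N=[C:7](/C)[N:2](C)C`, C7 carries a methyl group, the imine nitrogen and N2, and N2 bears two methyl groups. In `[H]/N=[CH:9]/N`, C9 carries an amino group, the imine nitrogen and H9. Both carbons keep their double bond to nitrogen in reactants and products alike. The products are `[H]/N=[C:9](/N)[N:2](C)C` and `[H]/N=[CH:7]/C`.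

The four reacting atoms, C7, N2, C9 and H9, form a ring of four atoms at the transition state. In that ring H9 sits between the two carbons, and so does N2. That raises our questions. How long are the four ring bonds at the saddle point? How far has each bond changed there? Which side does the saddle point look like? How high is the climb for a four-membered exchange of this kind?

The saddle point and the energies are the RGD1 data set's: electronic energies at B3LYP-D3/TZVP in the gas phase, each side as the set optimised it, each molecule on its own. The set assigned the saddle point to this reaction with a trained classifier and reports no path followed from it at a DFT level. Bond orders (Wiberg, IAO basis) and IAO charges are ours, at B3LYP-D3(BJ)/def2-SVP on the set's geometries.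

We take the geometry of the ring to begin with, and the optimised structure has lengths of 1.43 Å for C7-H9 and 1.64 Å for N2-C9 and 1.42 Å for C9-H9 and 1.68 Å for N2-C7 at the transition state. For the hydrogen held between the two carbons, the bond-order analysis gives a C7-H9 bond order of 0.40 and a C9-H9 bond order of 0.40. For the nitrogen bridge we find an N2-C9 bond order of 0.70 and an N2-C7 bond order of 0.69.

Now the shares of change. On the two bonds at C7: C7-H9 has made 43% of its change in bond order, and N2-C7 has made 40% of its change in bond order. The calculation's verdict on that pair is that C7-H9 and N2-C7 are about equally far along at the transition state. On the two bonds at C9: N2-C9 has made 62% of its change in bond order at the transition state, and C9-H9 has made 56% of its change in bond order. Over the whole ring, on average the four forming and breaking bonds stand at 50% of their change in bond order, and this is a central transition state.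

Only now do we ask about energy. The computed climb is an 80.6 kcal/mol barrier above the separate reactants. Next comes a 3.0 kcal/mol reaction energy. For the way back the calculation has a 77.6 kcal/mol reverse barrier above the separate products.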